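`C[N-:7][N+:9]#[C:6]c1ccc(F)cc1.C[C:8]#[CH:4]`

The bonds that have to be made are C6-C4 and N7-C8, in the reaction `C[N-:7][N+:9]#[C:6]c1ccc(F)cc1.C[C:8]#[CH:4]>>C[n:7]1[n:9][c:6](-c2ccc(F)cc2)[cH:4][c:8]1C`. As drawn, from left to right, this step is a 1,3-dipolar cycloaddition of a nitrile imine to an alkyne. In the nitrile imine `C[N-:7][N+:9]#[C:6]c1ccc(F)cc1`, the chain of reacting atoms runs C6, N9, N7: C6 bears a phenyl ring with fluorine at its para position and is triply bonded to N9, which carries the positive formal charge, while N7 carries the negative formal charge and bears a methyl group. The alkyne `[CH:4]#[C:8]C` is propyne. Its triple bond C4-C8 joins a terminal carbon, C4, which bears a hydrogen, to C8, which bears a methyl group. Across the step, C6-N9 and C4-C8, each triple as drawn, become double bonds. The product `C[c:8]1[cH:4][c:6](-c2ccc(F)cc2)[n:9][n:7]1C` is a pyrazole, a new five-membered ring of two adjacent nitrogens and three carbons that carries no formal charge. In this ring C4 bears its hydrogen and stands between C6, with the fluorinated phenyl ring, and C8, with its methyl group, and N7, bearing the other methyl group, is bonded to C8. On geometries from B3LYP-D3(BJ)/def2-SVP throughout: electronic energies in the gas phase, with barriers from the separated molecules. The barrier of this step: 10.3 kcal/mol at M06-2X/def2-TZVP; 9.3 kcal/mol at ωB97M-V/def2-TZVP; the move, -1.0 kcal/mol. The 112 steps of its class computed alike show -1.5 kcal/mol in the median for that change, eight of ten between -2.1 kcal/mol and -1.1 kcal/mol: this step lies over the upper end of that span. For a next step of this class computed alike: add the class's median to the barrier at M06-2X/def2-TZVP and allow for 0.6 kcal/mol: in eight of ten or more of these steps the sum lay that near the barrier at ωB97M-V/def2-TZVP. If nothing is added, this step's barrier at M06-2X/def2-TZVP is 1.0 kcal/mol off the one at ωB97M-V/def2-TZVP; adding the median gives 8.8 kcal/mol and leaves 0.5 kcal/mol: within the allowance; that allowance is the span's longer side from the median: a step can lie beyond the end nearer the median and within the allowance. The 112 steps counted include this step.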